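`[N-:4]=[N+:6]=[O:1].c1ccc(C[C:2]#[CH:3])nc1`

The bonds to look for are O1-C3 and N4-C2, and you read them off the reaction as drawn: `[N-:4]=[N+:6]=[O:1].c1ccc(C[C:2]#[CH:3])nc1>>c1ccc(C[c:2]2[n:4][n:6][o:1][cH:3]2)nc1`. As drawn, from left to right, this step is a 1,3-dipolar cycloaddition of nitrous oxide to an alkyne. What are you starting from? Nitrous oxide, `[N-:4]=[N+:6]=[O:1]`, is a chain of three atoms: O1 sits on the central N6, which carries the positive formal charge, and N4 at the other end carries the negative one. The alkyne, `[CH:3]#[C:2]Cc1ccccn1`, has a hydrogen on C3, and on C2 a methylene group that leads to the pyridine ring, at the ring carbon next to the ring nitrogen. Two bonds form: O1-C3 joins one end of the chain to the alkyne carbon with the hydrogen, and N4-C2 joins the other end to the alkyne carbon with the methylene group. And what has to break? The drawing cuts no link outright: the triple bond C3-C2 and the double bonds O1-N6 and N6-N4 remain as links between the same atoms. What is new in the product, `c1ccc(C[c:2]2[cH:3][o:1][n:6][n:4]2)nc1`? A five-membered ring, in which C3 bears its hydrogen and C2 the methylene group. The geometries come from B3LYP-D3(BJ)/def2-SVP; the barriers, electronic energies in the gas phase, count from the separated molecules. This step's barrier is 24.2 kcal/mol at B3LYP-D3(BJ)/def2-SVP and 27.2 kcal/mol at B3LYP-D3(BJ)/def2-TZVP: it moves by +3.0 kcal/mol. Of its class 119 steps are computed alike: for them that move has a median of +3.2 kcal/mol, and eight of ten lie between +2.9 kcal/mol and +3.5 kcal/mol: this step lies inside that span. The B3LYP-D3(BJ)/def2-TZVP barrier of a next step computed alike is estimated from its B3LYP-D3(BJ)/def2-SVP barrier by adding the class's median, and 0.3 kcal/mol is the allowance: the sum lay that near in eight of ten or more of the steps counted. Before anything is added, this step's two barriers stand 3.0 kcal/mol apart; the median puts the sum at 27.4 kcal/mol, a distance of 0.2 kcal/mol: within the allowance. This step belongs to the 119 steps counted.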